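In the reactant `C=[C:2]([C:6]#N)/[C:3](O)=[N:8]/C` the carbon C2 carries three things: a terminal methylene group, the cyano carbon C6, and the carbon C3. C3 in turn bears a hydroxyl group and is doubly bonded to the nitrogen N8, which carries a methyl group. In the product `C=[C:2]=[C:3](O)[N:8](C)[C:6]#N` the cyano group sits on N8, and C2 has become the middle carbon of a cumulated pair of double bonds. Read as drawn, the step moves the cyano group across the chain from C2 over C3 to N8. The N8-C6 bond forms. The C2-C6 bond breaks. C3-C2 rises to a double bond, and C3-N8 drops to a single bond. The reacting atoms C2, C3, N8 and C6 form a ring of four atoms at the transition state.

From the structures alone, the forecaster reasoned that the rod-like cyano group would bridge the chain only with difficulty. It thought that charge separation between the migrating group and the framework would ease the transfer. The forecaster judged that the loss of conjugation and the cumulated product would make the step cost energy overall, and from that it expected a transition state close to the product in character. The forecaster argued that the framework should release the cyano group from C2 before the lone pair on N8 could capture it, so that bond breaking would come ahead of bond making. No intermediate was expected, only one continuous passage over one saddle point. Weighing the difficulty against the polar help, the forecaster guessed a barrier of intermediate height for a shift of this kind.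

Two conventions are needed for the walk along the path. For the energies, barriers are counted from the minimum at the reactant end of the path; unless something else is named they are given in electronic energy, in the gas phase, at B3LYP-D3(BJ)/def2-SVP. For the electronic quantities, the charges are IAO charges and the bond orders are of Wiberg's kind, in the IAO basis.

The place to start is the cyano carbon C6 and its distances to its two partners. The calculation finds that at 1% of the stretch of the path in which the bonds change the electronic energy at B3LYP-D3(BJ)/def2-SVP in the gas phase is 27.4 kcal/mol above the minimum at the reactant end of the path, with N8-C6 at 2.14 Å (bond order 0.09), C2-C6 at 1.48 Å (1.04). What to look at next is the same pair of contacts close to the top of the profile. Where does the top lie? In the computed path the transition state lies at 68% of the stretch of the path in which the bonds change. Just beyond it, at 76% of the stretch of the path in which the bonds change the electronic energy at B3LYP-D3(BJ)/def2-SVP in the gas phase is 63.3 kcal/mol above the minimum at the reactant end of the path, with N8-C6 at 1.42 Å (bond order 0.99), C2-C6 at 2.02 Å (0.34).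

How do the two bonds of C6 share the stretch? For the new bond, N8-C6 is half changed at 44% of the stretch of the path in which the bonds change. For the old one, C2-C6 is half changed at 64% of that stretch. As to the sequence, the blind forecast that C2-C6 would change before N8-C6 along the path has the numbers leaning against it: they put N8-C6 ahead, though not by enough on every measure for a firm call. On the position of the saddle point, the forecast that the transition state would be late holds: judged by how far the bond changes have come, the transition state is late. The forecast that the path would run in one stage holds: the path has a single stage.

How high is the climb? The path's own top corresponds to a barrier of 64.5 kcal/mol in electronic energy above the minimum at the reactant end of the path at B3LYP-D3(BJ)/def2-SVP in the gas phase. A single-point refinement on the same geometries yields a barrier of 69.0 kcal/mol in electronic energy above the minimum at the reactant end of the path at ωB97M-V/def2-TZVP//B3LYP-D3(BJ)/def2-SVP in the gas phase. Concerning the height, the blind forecast of 45.0 kcal/mol for the barrier in electronic energy above the minimum at the reactant end of the path at B3LYP-D3(BJ)/def2-SVP in the gas phase lies 19.5 kcal/mol under the calculated value.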